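The drawn reaction is `N1(C([C@]2([C@@H](C1=O)C2)c1ccc(cc1)N)=O)C[CH:2]=[CH2:5].[N+:9](#[C:3]C1CCCCC1)[O-:4]>>O=C1N(C[C@H:2]2[CH2:5][C:3](C3CCCCC3)=[N:9][O:4]2)C([C@]2(c3ccc(cc3)N)C[C@@H]21)=O`. In the substrate a methylene on the imide nitrogen carries the double bond between C2 and C5, and C5 is a terminal methylene. In the cyclohexyl nitrile oxide, the ring stands on C3, and the chain runs from C3 through N9 to O4. In the product C5-C3 and C2-O4 are new bonds, C5-C2 becomes a single bond, and the C3-N9 triple bond becomes a double bond.

The reaction is a cycloaddition of a nitrile oxide to a terminal alkene.

How high should the barrier be, for somebody looking only at these pictures? The forecaster saw the drawings, the bonds that change, the method and what was asked, and no number. The forecaster reasoned that the methylene insulated the double bond from the imide nitrogen. The forecaster thought that the linear nitrile oxide unit was high in energy and that the reaction was strongly exothermic. It concluded that the transition state would be early. The cost was expected to lie mainly in bending the dipole.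

Where should the two forming bonds stand at the transition state? The forecaster expected C5-C3 to be the shorter of the two. It reasoned that the terminal carbon was unhindered and that the dipole carbon had the larger orbital coefficient. The forecaster expected C2-O4 to remain longer, in keeping with an early transition state and the substituted carbon at that end.

What do the energies look like?

The neural network potential OrbMol v2 produced the structures and energies. The potential was built to copy ωB97M-V/def2-TZVPD. Geometries and energies both carry a correction from a small network taught on related steps at the potential's target DFT level.

The measure is gas-phase electronic energy, from the separated molecules.

The step as drawn carries a reaction energy that comes to -51.8 kcal/mol, between the separate, relaxed molecules of both sides. The transition state presents an activation barrier of 10.0 kcal/mol. The blind guess of 10.0 kcal/mol for the barrier came out right to the printed digit. The path started from one starting conformer.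

How far have the bonds changed at the transition state? Charges and Wiberg bond orders stem from GFN2-xTB. The two new bonds show a bond order of 0.29 for C5-C3 in the transition state and a bond order of 0.20 for C2-O4. Beside them stand a bond order of 1.67 for C5-C2, a bond order of 2.11 for C3-N9 and a bond order of 1.35 for N9-O4. As for the two partners, the substrate has given up electron density at the saddle point, and the cyclohexyl nitrile oxide has taken up electron density at the saddle point.

What are the lengths of the new carbon-carbon bond? The product has C5-C3 at 1.51 Å in the path's last minimum, and the saddle point has a C5-C3 separation of 2.14 Å in the transition state. The forecast of 2.22 Å for C5-C3 lay 0.08 Å too long.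

And the new carbon-oxygen bond? The product has C2-O4 of length 1.44 Å at the end of the path, and the computed saddle point shows C2-O4 measuring 2.29 Å at the saddle. The forecast of 2.40 Å for C2-O4 lay 0.11 Å too long.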